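How far along its path does the saddle point of this step lie, and does that go with the other steps of its class?

Let us begin at the reactant end of the path, before any bond has started to change, where the molecule is `C[SiH:5](C)[C@H:9]1[CH:6]=[CH:1][CH:7]=[C:2]1c1ccoc1`. The other end of the path is `C[SiH:5](C)[C@@:2]1(c2ccoc2)[CH:9]=[CH:6][CH:1]=[CH:7]1`. As drawn, from left to right, this step is a [1,5]-sigmatropic shift of a silyl group around a cyclopentadiene ring.

Take the reactant atom by atom. Five carbons make up the ring: C9, C6, C1, C7 and C2, and C2 is bonded back to C9. C9 is the one saturated ring carbon. It carries a hydrogen and the silicon atom Si5, and Si5 in turn carries two methyl groups and one hydrogen. The four other ring carbons hold the two double bonds: one joins C6 and C1, the other joins C7 and C2. C6, C1 and C7 each carry one hydrogen. C2 carries no hydrogen. Its substituent is a furan ring, joined through a carbon that is not bonded to the furan oxygen. The carbon with the silyl group and the carbon with the furan ring are therefore direct neighbours in the ring.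

Now the product. Si5 is bonded to C2, and C2 has become the saturated ring carbon, bearing both the dimethylsilyl group and the furan ring. C9 keeps its hydrogen and is now a doubly bonded ring carbon.

Which bonds change? One bond forms, Si5-C2, and one breaks, Si5-C9. The silicon atom thus passes from C9 to the neighbouring C2 in the same step, and its two methyl groups and its hydrogen stay on it. Four ring bonds change their order as well. C9-C6 rises to a double bond, and C7-C1 rises to a double bond. C2-C7 drops to a single bond, and C1-C6 drops to a single bond. The ring bond between C2 and C9 is drawn single on both sides, and the furan ring is drawn the same on both sides.

How far a bond has come means the share that it has made of its change in Wiberg bond order between the path's two ends; energies are electronic, at B3LYP-D3(BJ)/def2-SVP, in the gas phase, counted from the minimum at the reactant end of the path. 16.4 kcal/mol up to the saddle point, +5.8 kcal/mol from end to end of the path. The saddle point has Si5-C2 at 2.22 Å (bond order 0.36) and Si5-C9 at 2.21 Å (bond order 0.39). At the saddle point the two forming and breaking bonds have come 51% of their way on the mean; its class, 152 steps computed alike, has a median of 51%, with eight of ten from 49% to 54%: this step lies inside that span. Up to a reaction energy of +1.4 kcal/mol, their median, these steps make up the half with the lower reaction energies, with saddle points at a median of 50%; the other half at 52%: in this class the bonds have come less far at the saddle points of the steps with the lower reaction energies; this step is of the half with the higher reaction energies. Three classes, computed alike and ordered by their median reaction energies, each with that median and, behind it, the median of how far the bonds have come at its saddle points: a Diels-Alder reaction with an alkyne as the dienophile, 78 steps: -54.9 kcal/mol, 29%; a Wolff rearrangement, 90 steps: -23.2 kcal/mol, 40%; this step's class, 152 steps: +1.4 kcal/mol, 51%. A next step of this step's class has 3 points to allow for around the class's median: eight of ten or more of its steps keep within that; less far the lower that next step's reaction energy. At the more reliable ωB97M-V/def2-TZVP the median reaction energy for the Wolff rearrangement would be about -33 kcal/mol in place of -23.2 kcal/mol.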